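The forecaster was shown the structures, the bonds that change, the level, the medium and what was asked, and it saw none of the numbers of the calculation. The reaction as drawn is `[C@@]1(Cn2cnc3c2cc(C#N)cc3)(C)C[C@@]2(OC(=O)N(C2)[c:9]2cc(c[cH:8][cH:6]2)Cl)CCC1.[CH3:2]>>C1[C@@]2(CCC[C@@]1(Cn1c3c(nc1)ccc(C#N)c3)C)CN(C(O2)=O)[C:9]1[C@@H:6]([CH:8]=CC(Cl)=C1)[CH3:2]`. The drawing shows an addition of a small carbon radical to a carbon of a six-membered aromatic ring. That ring carries one chlorine in the substrate. C9 is bonded to the nitrogen of the cyclic carbamate, and C6 is a ring carbon with one hydrogen, bonded to C9 and C8. The methyl radical brings C2. C6-C2 forms, and C9-C6 and C6-C8 each drop to a single bond. In the product, C6 bears a hydrogen and the methyl group.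

The forecaster reasoned from the barrier for methyl adding to plain benzene and expected a value somewhat below it here. The forecaster assumed that spin would reach C9 in the adduct, and that the nitrogen lone pair there would help stabilize the radical. It thought the carbonyl of the cyclic carbamate and a possible twist of the ring would limit that help. The chlorine should add slight extra delocalization at a spin-bearing position. The forecaster judged the penalty from the substituent on C9 to be minor because C6 bore only hydrogen and the methyl radical was small. The large substrate should also attract the incoming radical by dispersion, and that attraction should lower the energy counted from the separated species. The forecaster reasoned that a small, reactive methyl radical would give an early transition state with a long forming C6-C2 bond.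

The energies and geometries stem from a neural network potential named OrbMol v2. For all that comes next, barriers start from the isolated molecules, as gas-phase electronic energy. The addition of the methyl radical to the substrate has an 8.3 kcal/mol barrier. The blind forecast of 6.5 kcal/mol for the barrier ended up 1.8 kcal/mol too low. The step as a whole has a reaction energy that comes to -17.1 kcal/mol between the separate, relaxed molecules of the two sides. The path was traced from a single starting conformer.

Now the ring bonds at C6. The reactant shows C9-C6 measuring 1.39 Å at the start of the path and C6-C8 measuring 1.39 Å at the path's reactant end. The transition state has C9-C6 measuring 1.42 Å at the saddle point and C6-C8 measuring 1.41 Å at the saddle. The product has a C9-C6 length of 1.51 Å at the path's product end and C6-C8 measuring 1.50 Å at the end of the path.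

The new bond remains. The product shows C6-C2 of length 1.54 Å at the end of the path. The saddle point has a C6-C2 length of 2.18 Å at the transition state. The guess of 2.30 Å for C6-C2 turned out 0.12 Å too long. The potential mimics ωB97M-V in def2-TZVPD. The energy of the separated reactants was raised by four tenths of a kcal/mol, a shift fitted to DFT on related steps.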